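`C/[C:7](N)=[N:1]\[C:6](N)=[CH:4]/N`

Look at the ring of atoms in which the bonds change: C7, N1, C6 and C4, four atoms that make up the ring of reacting atoms at the saddle point. Where do they sit in the starting material? Read `C/[C:7](N)=[N:1]\[C:6](N)=[CH:4]/N` from left to right. C7 carries a methyl group and an amino group and is drawn with a double bond to N1. N1 is singly bonded to C6, which bears an amino group of its own. C6 is drawn with a double bond to C4, and C4 holds a hydrogen and the third amino group. So you have a chain of four atoms with a double bond at each end.

What has to happen to reach `C[C:7]1(N)[N:1]=[C:6](N)[CH:4]1N`? The two ends of the chain meet: C7-C4 forms. C7-N1 drops to a single bond. C6-N1 rises to a double bond. C6-C4 drops to a single bond. One new bond and three bonds that trade their drawn order, all in the same step.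

Where do the geometries come from? The saddle point and the minima on both sides of it were optimised at B3LYP-D3(BJ)/def2-SVP; each further level is a single point on those structures.

Now the questions that the structures leave open. How high is the climb to this saddle point? How much does the number move when you change the functional and the basis set and keep the structures as they are?

You need a convention for the energies here: what follows is electronic energy at B3LYP-D3(BJ)/def2-SVP in the gas phase wherever nothing else is named, with each barrier counted from the minimum at the reactant end of the path.

Take the barrier to begin with. The calculation finds that, with the saddle point and the minima on both sides kept as optimised at B3LYP-D3(BJ)/def2-SVP, the barrier in electronic energy above the minimum at the reactant end of the path in the gas phase comes to 37.4 kcal/mol at M06-2X/def2-TZVP, 35.7 kcal/mol at ωB97M-V/def2-TZVP and 35.9 kcal/mol at B3LYP-D3(BJ)/def2-SVP.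

And the energy between the two ends of the path? For the geometry's own level the calculation gives a reaction energy of 6.7 kcal/mol in electronic energy between the minima at the two ends of the path at B3LYP-D3(BJ)/def2-SVP in the gas phase. Next comes a reaction energy of 4.6 kcal/mol in electronic energy between the minima at the two ends of the path at M06-2X/def2-TZVP//B3LYP-D3(BJ)/def2-SVP in the gas phase. The third level gives a reaction energy of 1.5 kcal/mol in electronic energy between the minima at the two ends of the path at ωB97M-V/def2-TZVP//B3LYP-D3(BJ)/def2-SVP in the gas phase.

Now set each of the other barriers against that of the geometry's own level, in the same order of levels. By the calculation, going from B3LYP-D3(BJ)/def2-SVP to M06-2X/def2-TZVP//B3LYP-D3(BJ)/def2-SVP, in electronic energy in the gas phase, raises the barrier, counted from the minimum at the reactant end of the path, by 1.5 kcal/mol. What about the other functional? By the calculation, going from B3LYP-D3(BJ)/def2-SVP to ωB97M-V/def2-TZVP//B3LYP-D3(BJ)/def2-SVP, in electronic energy in the gas phase, moves the barrier, counted from the minimum at the reactant end of the path, by 0.2 kcal/mol, which counts as about the same.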